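What has to be made and what has to be lost between the labelled atoms stands in the reaction as drawn: `C/[N:3]=[N+:4](\C)[N-:2]c1ccc(Br)cc1.Cl[C:9]#[CH:1]>>C[N:3]1[N:4](C)[N:2](c2ccc(Br)cc2)[C:9](Cl)=[CH:1]1`. The step drawn here, read from left to right, is a 1,3-dipolar cycloaddition of an azimine to an alkyne.

Which bonds change? Two bonds form, N3-C1 and N2-C9, and no bond breaks outright. N3-N4 drops to a single bond, and C1-C9 drops to a double bond. N4-N2 is drawn as a single bond on both sides of the arrow.

What is the azimine? It is `C/[N:3]=[N+:4](\C)[N-:2]c1ccc(Br)cc1`, an open chain of the three nitrogens N3, N4 and N2. N3 carries a methyl group and is double-bonded to N4. N4, the middle atom, carries the second methyl group and the formal positive charge. N2, at the other end of the chain, carries the formal negative charge and a phenyl ring with bromine in the para position.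

What is the alkyne? It is chloroethyne, `[CH:1]#[C:9]Cl`, two carbons joined by a triple bond. C9 bears the chlorine and C1 bears the hydrogen.

Which end meets which? The methyl-bearing terminus N3 bonds to the hydrogen-bearing carbon C1, and the aryl-bearing terminus N2 bonds to the chlorine-bearing carbon C9. At the transition state the reacting atoms form a ring of five atoms.

What is new in the product? The molecule `C[N:3]1[CH:1]=[C:9](Cl)[N:2](c2ccc(Br)cc2)[N:4]1C` has a five-membered ring of three nitrogens and two carbons, closed by the new bonds. Methyl groups stand on N3 and N4, the aryl group on N2, chlorine on C9 and hydrogen on C1, and no formal charge remains.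

Both barriers are electronic energies in the gas phase, counted from the separated molecules, on geometries from B3LYP-D3(BJ)/def2-SVP. At B3LYP-D3(BJ)/def2-SVP this step's barrier is 11.8 kcal/mol, at B3LYP-D3(BJ)/def2-TZVP 15.5 kcal/mol: a move by +3.7 kcal/mol. Its class, 255 steps computed alike, has a median of +5.2 kcal/mol for that change, with eight of ten from +3.7 kcal/mol to +6.3 kcal/mol: this step lies at the lower edge of that span. In eight of ten or more of these steps the class's median, added to the barrier at B3LYP-D3(BJ)/def2-SVP, gave the barrier at B3LYP-D3(BJ)/def2-TZVP to within 1.5 kcal/mol: on a next step of the class computed alike allow for that much. For this step too the sum came within the allowance: 17.0 kcal/mol, 1.5 kcal/mol from its barrier at B3LYP-D3(BJ)/def2-TZVP.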